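`CC(C)C/[CH:6]=[CH:4]/[CH2:5][SiH:3](C)C>>CC(C)C[C@H:6]([CH:4]=[CH2:5])[SiH:3](C)C`

`C[SiH:3](C)[CH2:5]/[CH:4]=[CH:6]/c1ccncc1>>C[SiH:3](C)[C@H:6](c1ccncc1)[CH:4]=[CH2:5]`

As drawn, from left to right, either reaction is a 1,3-silyl shift of an allylsilane.

In both reactions the silicon atom Si3, bearing two methyl groups and one hydrogen, stands at the start on the methylene carbon C5. C5 is bonded to C4, and C4 carries a double bond to C6. In the isobutyl member and the 4-pyridyl member alike, Si3-C6 forms and Si3-C5 breaks. C4-C6 drops to a single bond, and C5-C4 rises to a double bond. The two methyl groups and the hydrogen stay on Si3 throughout.

The one group that is changed is the substituent on C6. That atom is a reacting atom: it takes up the new bond to silicon, and the changed group stands directly on it. In the isobutyl member this group is a saturated, branched chain of four carbons, attached through its methylene carbon. In the 4-pyridyl member it is a pyridine ring, attached through the ring carbon opposite the nitrogen.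

Each product has Si3 on C6, and C6 also holds the changed group, a hydrogen and a vinyl group made up of C4 and C5, with C5 as the methylene end. Each product is an isomer of its reactant, and C6 is a stereocentre, drawn in one configuration.

A gap is called only where it is larger than 1.0 kcal/mol; the level and the medium stay the same throughout: B3LYP-D3(BJ)/def2-SVP, in the gas phase; both members' barriers are counted from the reactant at its lowest located minimum; no structure is optimised anew for the other kind of energy: geometries and harmonic frequencies are those of B3LYP-D3(BJ)/def2-SVP; 298.15 K and 1 atm, ideal gas, are the conditions of the free energies.

In electronic energy the calculation gives 51.3 kcal/mol for the isobutyl member and 46.8 kcal/mol for the 4-pyridyl member: the 4-pyridyl member has the lower barrier, by 4.5 kcal/mol.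

The isobutyl member's barrier stands at 51.3 kcal/mol and the 4-pyridyl member's at 47.6 kcal/mol in free energy, a gap of 3.7 kcal/mol with the 4-pyridyl member as the lower.

The barriers move by 0.0 kcal/mol for the isobutyl member and by +0.8 kcal/mol for the 4-pyridyl member between electronic energy and free energy; with its sign, as the 4-pyridyl member's barrier less the isobutyl member's, the gap reads -4.5 kcal/mol and then -3.7 kcal/mol: a move of 0.8 kcal/mol.

Over 257 counted pairs, made of 198 reactions of this class, the median size of a barrier's move is 0.4 kcal/mol, that of a gap's move 0.3 kcal/mol; 0.6 kcal/mol or less is the move of eight gaps in ten; of the 166 pairs whose gap is called in electronic energy, the order in free energy is the same in 153, the reverse in none and too close to call in 13; this pair is among those counted.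

Turning to a further pair of the class, the gap in electronic energy stands for the gap in free energy, give or take 0.6 kcal/mol in eight cases of ten; a barrier by itself moves by 0.4 kcal/mol in the median, more than a gap (0.3 kcal/mol) but less than twice as far; these numbers leave aside how near the harmonic treatment comes to the truth.

For this pair the gap's move is 0.8 kcal/mol: beyond the 0.6 kcal/mol that covers eight cases of ten; the 4-pyridyl member has the lower barrier in electronic energy and in free energy alike: the order holds.

How often such an estimate holds was counted on some computed cases of the class; for further cases it may hold less often.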